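Note to self, reading straight off the drawing: `COC(=O)[C:8](/[CH:9]=[CH:2]/c1ccncc1)=[N+:5]=[N-:3]>>COC(=O)[C:8]1=[CH:9][C@@H:2](c2ccncc2)[N:3]=[N:5]1`. On the left, C8 is the diazo carbon and carries the methyl ester group. C2, at the other end of the alkene, carries one hydrogen and a pyridine ring, joined through the ring carbon opposite the ring nitrogen. C9, between them, carries one hydrogen.

The step drawn here, read from left to right, is a 1,5-electrocyclisation of a vinyldiazo compound to a 3H-pyrazole.

The left side is an open chain. C9 and C2 share a double bond, with C8 and the pyridine ring trans across it. N5 is the middle nitrogen of the diazo unit, with a formal plus charge, and N3 is the terminal nitrogen, with a formal minus charge. The right side has no formal charges and has a ring of five atoms.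

One new bond appears: C2-N3 forms, tying the terminal nitrogen to the pyridine-bearing carbon. No bond breaks outright. C2-C9 drops to a single bond, and C9-C8 rises to a double bond. The bond from the diazo carbon to the nitrogen next to it is drawn double on the left and single on the right. In the product, the ring runs C8, C9, C2, N3, N5 and back to C8, with the ester group on C8. C2 is now a saturated ring carbon and a stereocentre, drawn as one configuration, with the pyridine ring and its hydrogen as the two substituents outside the ring.

Electronic energies in the gas phase are used throughout; one set of geometries, optimised at B3LYP-D3(BJ)/def2-SVP, serves both levels; by reaction energy is meant the difference between the reactant and the product, each at its lowest located minimum. This step's reaction energy reads 8.5 kcal/mol at B3LYP-D3(BJ)/def2-SVP and -1.5 kcal/mol at ωB97M-V/def2-TZVP; that is a shift of -10.0 kcal/mol; the two levels give the reaction energy opposite signs. Among the 97 steps counted for this class, the median shift is -6.7 kcal/mol and eight of ten fall between -7.8 kcal/mol and -5.7 kcal/mol; this step is among those counted and lies under that span. For a further step of this class, its reaction energy at B3LYP-D3(BJ)/def2-SVP less 6.7 kcal/mol stands for the one at ωB97M-V/def2-TZVP, allowing 1.1 kcal/mol, as far as that span reaches from the median; the margin tells how well the one level can stand in for the other in this class, not how accurate either is. Worked on this step, 8.5 kcal/mol less 6.7 kcal/mol makes 1.8 kcal/mol, against -1.5 kcal/mol at ωB97M-V/def2-TZVP, a gap of 3.3 kcal/mol, outside the margin.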